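`Cl[C:3]#[N+:1][N-:8]c1ccccc1.CO[C:6](C)=[CH2:5]`

One group is swapped. The methoxy member has a methoxy group on C6 of `[CH2:5]=[C:6](C)OC`, and the methyl member has a methyl group in that place, in `[CH2:5]=[C:6](C)C`. Everything else stays: the second methyl group on C6 and the partner `ClC#[N+][N-]c1ccccc1` are common to both. Drawn for the methoxy member, the reaction is `Cl[C:3]#[N+:1][N-:8]c1ccccc1.CO[C:6](C)=[CH2:5]>>CO[C@@:6]1(C)[N:8](c2ccccc2)[N:1]=[C:3](Cl)[CH2:5]1`.

Reading the drawing, C3-C5 and N8-C6 form, N1-C3 drops to a double bond, and C5-C6 drops to a single bond. The product has a ring of five atoms: C3, C5, C6, N8 and N1. The swapped group therefore sits directly on an atom that gains a bond, and C5, the other end of the old double bond, gains one too.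

What does the swap do to the barrier? Does N8-C6, the bond on the changed carbon, make different progress from C3-C5? How evenly do the two new bonds grow in each member?

For the energies, unless something else is named, barriers are counted from the complex of the two partners and given in electronic energy, in the gas phase, at ωB97M-V/def2-TZVP//B3LYP-D3(BJ)/def2-SVP. In the calculation, from the methyl member to the methoxy member the barrier in electronic energy above the complex of the two partners at ωB97M-V/def2-TZVP//B3LYP-D3(BJ)/def2-SVP in the gas phase goes up by 1.1 kcal/mol, from 8.4 kcal/mol to 9.5 kcal/mol.

Now the two saddle points. For the bonds, bond orders are Wiberg bond orders in the IAO basis, at B3LYP-D3(BJ)/def2-SVP. Looking at the structures, the transition state is early in both members. N8-C6 is the bond to ask about next, on the carbon that was changed, and then C3-C5. Bond by bond, the two members are about the same in the mean share of their change in bond order that the two forming bonds have made, the share of its change in bond order that C3-C5 has made and the share of its change in bond order that N8-C6 has made, all at the transition state.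

And the balance between the two new bonds? Computed for both members, the synchronicity at the transition state of the methyl member, 0.76, is larger than that at the transition state of the methoxy member, 0.66.

The methoxy member ends in `CO[C@]1(C)CC(Cl)=NN1c1ccccc1` and the methyl member in `CC1(C)CC(Cl)=NN1c1ccccc1`. What does each path deliver at its end? The reaction energy in electronic energy between the minima at the two ends of the path at ωB97M-V/def2-TZVP//B3LYP-D3(BJ)/def2-SVP in the gas phase for the methyl member, -69.0 kcal/mol, and that for the methoxy member, -69.6 kcal/mol, are about the same.

One question remains: how do the barriers look with the method that produced the structures? The methoxy member has a barrier of 6.0 kcal/mol in electronic energy above the complex of the two partners at B3LYP-D3(BJ)/def2-SVP in the gas phase for the methoxy member. The methyl member has a barrier of 5.2 kcal/mol in electronic energy above the complex of the two partners at B3LYP-D3(BJ)/def2-SVP in the gas phase for the methyl member.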